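`C#[C:1][CH2:6][O:4][C:3](=O)C(N)=O`

C3-C1 has to form, and C6-C1 and C3-O4 have to break, in `C#[C:1][CH2:6][O:4][C:3](=O)C(N)=O>>[O:4]=[CH2:6].C#[C:1][C:3](=O)C(N)=O`. The class of this step gathers steps that start from one molecule, drawn from two public data sets and recomputed alike, in each of which, as here, a carbon-carbon bond forms, a carbon-carbon bond breaks, a carbon-oxygen bond breaks and a carbon-oxygen single bond becomes a double bond. Membership goes by the changing bonds and by which of them share an atom, not by what else the molecule bears; the largest member has 10 non-hydrogen atoms. The reactant is the propargyl ester of oxamic acid, one molecule with a chain that starts at a terminal alkyne. C1 is the inner alkyne carbon: it has the triple bond to the terminal carbon, which carries one hydrogen, and a single bond to C6. C6 is a methylene carbon with two hydrogens, bonded to the ester oxygen O4. O4 has two single bonds, to C6 and to C3. C3 is the ester carbonyl carbon; it carries its carbonyl oxygen and a bond to the carbonyl carbon of the primary amide group, whose nitrogen has two hydrogens. In this one step C3-C1 forms, C6-C1 breaks, C3-O4 breaks and C6-O4 rises to a double bond. At the saddle point C1, C6, O4 and C3 form a ring of four atoms. Two molecules come out: formaldehyde, in which C6 has its double bond to O4, and an ynone, in which C3 now bears C1 in place of O4. Electronic energies in the gas phase, barriers from the minimum at the reactant end of the path; both levels on geometries from B3LYP-D3(BJ)/def2-SVP. At B3LYP/def2-SVP this step's barrier is 73.4 kcal/mol, at B3LYP-D3(BJ)/def2-SVP 71.1 kcal/mol: a move by -2.3 kcal/mol. Among the 107 steps of its class computed alike the median move is -1.2 kcal/mol; between -2.2 kcal/mol and -0.3 kcal/mol lie eight of ten: this step lies under the lower end of that span. Take the barrier at B3LYP/def2-SVP of a next step computed alike and add the median of its class; the barrier at B3LYP-D3(BJ)/def2-SVP should lie within 1.0 kcal/mol of that: of the steps counted, eight of ten or more bear that out. Taken as it is, this step's barrier at B3LYP/def2-SVP misses the one at B3LYP-D3(BJ)/def2-SVP by 2.3 kcal/mol; with the median added the sum reads 72.2 kcal/mol and misses by 1.1 kcal/mol: outside the allowance. This step is itself among the 107 steps counted.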